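A: The forecaster saw the structures, the bonds that change, the level and the medium, and it saw no number of the calculation. The step as drawn: `O=[N+]([O-])c1ccc([C:4]2=[CH:8][C@H:10]3[O:6][C:2](=O)[C@:5]2(C(F)(F)F)[CH:1]=[CH:11]3)cc1>>O=[C:2]=[O:6].O=[N+]([O-])c1ccc(-[c:4]2[c:5](C(F)(F)F)[cH:1][cH:11][cH:10][cH:8]2)cc1`

B: What kind of step is that?

A: The step drawn here, read from left to right, is a retro-Diels-Alder loss of carbon dioxide from the bicyclic adduct of a 2-pyrone and an alkyne.

B: Then walk me through the drawing, atom by atom.

A: C2 is the carbonyl carbon of a lactone bridge, joined to C5 on one side and through O6 to C10 on the other. C5 bears the trifluoromethyl group, and C4 bears the nitrophenyl ring. The six-membered carbocycle runs C5, C4, C8, C10, C11, C1, with a double bond between C4 and C8 and another between C1 and C11. C5-C2 and C10-O6 are the two bonds that break. O6-C2 rises to a double bond in the departing carbon dioxide. The six ring atoms that stay behind make up a benzene ring, with the aryl group on C4 and the trifluoromethyl group on C5.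

B: What would somebody make of that with only the drawing to go on? Take the two breaking bonds.

A: The forecaster reasoned that C10-O6 would be the more polar and more labile bond. It reasoned that the lone pairs on O6 would help that cleavage (probably a mistake, since O6 is the leaving atom there and its lone pairs would help break C5-C2 instead), and that the neighbouring alkene would help as well. The forecaster pictured C5-C2 at a quaternary bridgehead. It thought that the trifluoromethyl group should stabilize negative character developing at C2, but it mistook the site: C2 is the electron-poor carbonyl carbon, and any such character would fall on its oxygens or on C5, which bears the group. The forecaster expected C5-C2 to be the shorter of the two at the transition state.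

B: And the height of the barrier, and the look of the saddle point?

A: The forecaster expected the aryl group at C4 and the trifluoromethyl group at C5 to lower the barrier a little compared with a bare adduct. The forecaster concluded that the transition state would be central because both bonds would already be stretched.

B: Now the calculation. What are the energies?

A: The level is ωB97M-V/def2-TZVP//B3LYP-D3(BJ)/def2-SVP in the gas phase and the energies are given in enthalpy, unless something else is named; a barrier is counted from the reactant at its lowest located minimum. The step carries a reaction energy of -47.5 kcal/mol in enthalpy between the separate, relaxed molecules of the two sides at ωB97M-V/def2-TZVP//B3LYP-D3(BJ)/def2-SVP in the gas phase. For the climb the calculation gives a barrier in enthalpy above the reactant at its lowest located minimum at ωB97M-V/def2-TZVP//B3LYP-D3(BJ)/def2-SVP in the gas phase that comes to 17.7 kcal/mol. The blind forecast of 23.0 kcal/mol for the barrier in enthalpy above the reactant at its lowest located minimum at ωB97M-V/def2-TZVP//B3LYP-D3(BJ)/def2-SVP in the gas phase came out 5.3 kcal/mol too high.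

B: How many stages does the path have?

A: The path has a single stage.

B: Then the geometry. Start with the carbon-carbon bond.

A: The optimised structures have C5-C2 measuring 1.57 Å at the reactant end of the path and C5-C2 measuring 1.81 Å at the transition state. The forecast of 1.95 Å for C5-C2 came out 0.14 Å too long, which counts as a hit.

B: And the carbon-oxygen bond?

A: Here the path runs from C10-O6 measuring 1.47 Å at the reactant end of the path to C10-O6 measuring 1.89 Å at the transition state. The forecast of 2.15 Å for C10-O6 came out 0.26 Å too long.

B: How do the bonds look in electronic terms at the saddle point?

A: Charges are IAO charges and bond orders are Wiberg bond orders in the IAO basis, at B3LYP-D3(BJ)/def2-SVP. The two breaking bonds show a C5-C2 bond order of 0.60 at the transition state and a C10-O6 bond order of 0.46. The departing molecule has an O6-C2 bond order of 1.41.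

B: What about the ring that stays behind?

A: Around the ring the calculation has a C11-C10 bond order of 1.15, a C10-C8 bond order of 1.17 and a C1-C11 bond order of 1.73. The remaining ring bonds stand at a C4-C8 bond order of 1.66, a C5-C1 bond order of 1.09 and a C5-C4 bond order of 1.06.

B: Measured against the whole path, how far have the two breaking bonds come?

A: C5-C2 stands at 32% of its change in bond order, and C10-O6 stands at 48% of its change in bond order. The two breaking bonds have made 40% of their change in bond order on average. C10-O6 is further along than C5-C2 at the transition state. The blind forecast that the transition state would be central does not hold: the saddle point is early.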